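How far off was the blind forecast for this step, item by item?

Let us take it slowly. The forecaster saw the two structures, the bonds that change, the level, the medium and what was asked, and it saw no number from the calculation. Start where it started, with the drawing: `N#C[c:4]1[cH:7][cH:8]o[cH:5]1.O=C1C=C(Br)C(=O)[CH:9]=[CH:6]1>>N#C[C:4]1=[CH:7][C@@H:8]2O[C@H:5]1[C@H:6]1C(=O)C=C(Br)C(=O)[C@@H:9]21`. The step drawn here, read from left to right, is a Diels-Alder reaction. Partner A is `N#C[c:4]1[cH:7][cH:8]o[cH:5]1`, which bears C4, C5, C7 and C8, and partner B is `O=C1[CH:6]=[CH:9]C(=O)C(Br)=C1`, which bears C6 and C9.

Read the drawing atom by atom. Partner A is a five-membered ring with one oxygen, which joins C5 and C8, and its cyano group stands on C4, between C5 and C7. Partner B is a six-membered ring with two carbonyl groups. C6 and C9 form the alkene that bears no bromine, and the bromine sits on the other alkene of that ring. Two bonds form, C8-C9 and C5-C6, and the oxygen stays behind as a bridge between C5 and C8. In the drawn product C7-C4 rises to a double bond, while C8-C7 drops to a single bond, C4-C5 drops to a single bond and C9-C6 drops to a single bond. The path in question is the exo one.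

Now the forecaster's reasoning. It reasoned that the alkene of partner B would be a strong acceptor, with electrons flowing from partner A. It thought that the cyano group would drain density from partner A and raise the barrier. It also expected the stabilization given up by the ring of partner A to keep the barrier from being low. The forecaster concluded that the barrier should stand somewhat above that of the same reaction without the cyano group.

For the two new bonds, the forecaster reasoned that the cyano group would pull density mostly from the adjacent C5. It expected C8 to be left as the richer end of partner A. The bond from the richer end should be the shorter one at the saddle point, and that should make C8-C9 shorter than C5-C6.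

For the look of the saddle point, the forecaster assumed that the step would release only a mild amount of energy. It also expected the forming bonds to be long there. The forecaster concluded that the transition state should be early, closer to the reactants than to the product.

Now to the calculation, starting with the geometry. The path runs in one stage. The optimised structure of the saddle point has C8-C9 at 2.25 Å at the transition state. The forecast of 2.15 Å for C8-C9 turned out 0.10 Å too short, which counts as a hit. For the bond at C5, the structure has C5-C6 at 1.95 Å. The forecast of 2.35 Å for C5-C6 turned out 0.40 Å too long. For scale, the finished bonds come in at C8-C9 at 1.58 Å at the product end of the path and C5-C6 at 1.57 Å.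

Next, a word on the yardstick: bond orders are Wiberg bond orders in the IAO basis and charges are IAO charges, at B3LYP-D3(BJ)/def2-SVP. On that yardstick the saddle point carries C8-C9 with a bond order of 0.36 at the transition state and C5-C6 with a bond order of 0.52. Within the ring of partner A we meet C7-C4 with a bond order of 1.49, C8-C7 with a bond order of 1.29 and C4-C5 with a bond order of 1.16. The alkene bond of partner B comes in with C9-C6 with a bond order of 1.31. C8-C9 stands at 39% of its change in bond order, and C5-C6 stands at 56% of its change in bond order. At the transition state, C8-C9 is less advanced than C5-C6. The two forming bonds have made 47% of their change in bond order on average at the transition state, and the path has a synchronicity of 0.82 at the transition state. The blind forecast that the transition state would be early does not hold: the transition state is central.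

That leaves the height of the climb, and first its ground rules: unless the sentence names something else, read every energy as electronic energy at ωB97X-D/def2-TZVP on geometries from B3LYP-D3(BJ)/def2-SVP in the gas phase and every barrier as measured from the separated molecules. Turning to the orbitals of the two partners, the gap from the HOMO of partner A to the LUMO of partner B at B3LYP-D3(BJ)/def2-SVP, 3.3 eV, is smaller than the gap from the HOMO of partner B to the LUMO of partner A at B3LYP-D3(BJ)/def2-SVP, 6.6 eV. From one end of the path to the other, the calculation has a reaction energy of -8.4 kcal/mol at ωB97X-D/def2-TZVP//B3LYP-D3(BJ)/def2-SVP in the gas phase, in electronic energy, between the separate, relaxed molecules of the two sides.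

The climb to the saddle point can be split into the cost of distorting each partner and the energy of their contact. The 23.5 kcal/mol of electronic energy to distort partner A, the 14.1 kcal/mol of electronic energy to distort partner B and the electronic interaction energy of -23.5 kcal/mol between them add up to the barrier of 14.1 kcal/mol in electronic energy above the separated molecules at B3LYP-D3(BJ)/def2-SVP in the gas phase.

For the step itself the calculation gives a 19.6 kcal/mol barrier at ωB97X-D/def2-TZVP//B3LYP-D3(BJ)/def2-SVP in the gas phase, in electronic energy, above the separated molecules. The blind forecast of 21.0 kcal/mol for the barrier in electronic energy above the separated molecules at ωB97X-D/def2-TZVP//B3LYP-D3(BJ)/def2-SVP in the gas phase turned out 1.4 kcal/mol too high, which counts as a hit.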